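Take nothing on trust here; begin with what the drawing shows. In `CC[C:4](C)=[N+:9]=[N-:6]` the carbon C4 carries an ethyl group and a methyl group and is joined to N9, which bears the formal positive charge; N6, the outer nitrogen, bears the negative one. In `CO[CH:8]=[CH2:3]` the carbon C8 carries a methoxy group and one hydrogen, while C3 is an unsubstituted methylene end. The product is `CC[C@@:4]1(C)[N:9]=[N:6][CH2:3][C@H:8]1OC`, a five-membered ring in which C4 is bonded to C8 and N6 is bonded to C3.

What must happen can be read from these drawings. C4-C8 forms and N6-C3 forms. C8-C3 drops to a single bond, and C4-N9 drops to a single bond as well. The carbon with two alkyl groups ends up next to the carbon with the methoxy group, and the outer nitrogen ends up on the methylene carbon. At the transition state the reacting atoms C4, N9, N6, C3 and C8 make up a ring of five atoms.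

The drawings leave several things open. Is there any stop on the way from the two partners to the ring? Where on the path does the top of the energy lie? How long are the two new bonds there, and how high is the top?

Two conventions are needed ahead of any number. On bonds, by bond order is meant the Wiberg bond order in the IAO basis. On energies, unless something else is named, an energy here is an electronic energy at B3LYP-D3(BJ)/def2-SVP in the gas phase, and a barrier is counted from the complex of the two partners.

Start with the shape of the route: in the calculation the path has a single stage. That leaves one summit to find, and the transition state comes at 42% of the stretch of the path in which the bonds change. What needs to be known at this place is the distance from C4 to C8, the distance from N6 to C3, and the bond order across each gap: at 42% of the stretch of the path in which the bonds change the electronic energy at B3LYP-D3(BJ)/def2-SVP in the gas phase is 19.5 kcal/mol above the complex of the two partners, with C4-C8 at 2.21 Å (bond order 0.36), N6-C3 at 2.24 Å (0.34). A sceptic then asks how such a summit is to be classed, and judged by how far the bond changes have come, the transition state is early.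

How far along is each new bond when it reaches the middle of its own change? The computed path says that C4-C8 is half changed at 50% of the stretch of the path in which the bonds change, and that N6-C3 is half changed at 53% of that stretch.

Now look beyond the summit, at a place where the ring is closing, and ask again for the same two distances, their bond orders and the energy: at 76% of the stretch of the path in which the bonds change the electronic energy at B3LYP-D3(BJ)/def2-SVP in the gas phase is 4.1 kcal/mol above the complex of the two partners, with C4-C8 at 1.84 Å (bond order 0.78), N6-C3 at 1.89 Å (0.75).

There remains the height itself, and whether one method alone may speak for it. The optimised structures yield a barrier in electronic energy above the complex of the two partners at B3LYP-D3(BJ)/def2-SVP in the gas phase that comes to 19.5 kcal/mol. A second treatment of the same geometries yields a barrier in electronic energy above the complex of the two partners at ωB97M-V/def2-TZVP//B3LYP-D3(BJ)/def2-SVP in the gas phase that comes to 21.2 kcal/mol.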